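`COC(=O)C[N+:7](=[CH2:5])[O-:3].FC(F)(F)C[C:6]#[CH:4]>>COC(=O)C[N:7]1[CH2:5][CH:4]=[C:6](CC(F)(F)F)[O:3]1`

`C1CC1[N+:7](=[CH2:5])[O-:3].FC(F)(F)C[C:6]#[CH:4]>>FC(F)(F)C[C:6]1=[CH:4][CH2:5][N:7](C2CC2)[O:3]1`

Taken from left to right as drawn, the one reaction is a 1,3-dipolar cycloaddition of a nitrone to an alkyne and so is the other.

The (methoxycarbonyl)methyl member and the cyclopropyl member have the same alkyne on the left-hand side and change the same bonds. In this alkyne, C4 is the terminal carbon bearing hydrogen, and C6 carries a methylene carbon with a trifluoromethyl group. The other molecule on the left-hand side is in each case a nitrone: C5, a methylene end, is double-bonded to N7, which has a formal positive charge and also bears O3, with a formal negative charge. The right-hand side of each reaction is one molecule with a ring of five atoms, running from N7 through C5, C4, C6 and O3 back to N7. Two bonds form, C5-C4 and O3-C6. C5-N7 drops to a single bond, and C4-C6 drops to a double bond. The formal charges on N7 and O3 are gone on the right-hand side. The one group that is changed sits on N7, an atom whose bonds change, on both sides of each reaction. In the (methoxycarbonyl)methyl member, N7 is bound to a methylene carbon that carries a methyl ester, which places the ester carbon two bonds from N7. In the cyclopropyl member, N7 is bound directly to one carbon of a three-membered carbon ring.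

Lower means further towards the negative; at 1.0 kcal/mol or less apart, two reaction energies are too close to call; right-hand side less left-hand side, taken between the separate, relaxed molecules of the two sides: that is either member's reaction energy; only the kind of energy changes; level and medium stay B3LYP-D3(BJ)/def2-SVP and the gas phase; structures are not part of the comparison: reactants and products are those of B3LYP-D3(BJ)/def2-SVP, and so are the harmonic frequencies; free energy is meant at 298.15 K, with each molecule as an ideal gas at 1 atm; a product that is one molecule has less free motion than the two reactants had, and only the free energy counts that loss of entropy.

The (methoxycarbonyl)methyl member's reaction energy in electronic energy amounts to -57.2 kcal/mol, the cyclopropyl member's to -52.2 kcal/mol; the (methoxycarbonyl)methyl member's reaction energy is the lower of the two, by 5.0 kcal/mol.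

In free energy the (methoxycarbonyl)methyl member shows a reaction energy of -38.9 kcal/mol, the cyclopropyl member one of -36.3 kcal/mol: the (methoxycarbonyl)methyl member is lower in reaction energy by 2.6 kcal/mol.

The difference, the cyclopropyl member's reaction energy less the (methoxycarbonyl)methyl member's, is itself a reaction energy: that of a formal exchange, the cyclopropyl member's reaction run forwards and the (methoxycarbonyl)methyl member's run backwards.

The step from electronic energy to free energy changes the reaction energy of the (methoxycarbonyl)methyl member by +18.3 kcal/mol and that of the cyclopropyl member by +15.9 kcal/mol; the difference was +5.0 kcal/mol and becomes +2.6 kcal/mol: a change of 2.4 kcal/mol.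

For 299 pairs from 305 reactions of the class, signs aside, the median is 16.8 kcal/mol for a reaction energy's shift and 0.5 kcal/mol for a difference's change, and 1.1 kcal/mol bounds the change in eight pairs out of ten; 191 pairs can be ranked in electronic energy, and in free energy the ranking is unchanged in 175, reversed in none and lost, as too close, in 16; this pair is part of that count.

Looking ahead to the next pair of this class, the difference in free energy can be put equal to the one in electronic energy, a rule that is off by 1.1 kcal/mol or less eight times out of ten; the ranking is kept in 175 of 191 ranked pairs; the 0.5 kcal/mol of a difference compares with 16.8 kcal/mol for a reaction energy on its own: at least double; agreement between the two settings is counted; the accuracy of the harmonic treatment is a separate matter.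

The rule, applied to this pair, misses by 2.4 kcal/mol, outside the 1.1 kcal/mol allowed; the ranking is the same both times: the (methoxycarbonyl)methyl member lies lower in electronic energy and in free energy.

How often such an estimate holds was counted on some computed cases of the class; for further cases it may hold less often.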